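How high is the barrier for this azide and this alkene, and what does "the barrier" mean when several numbers can be quoted for it?

Let us begin with the drawing: `COC[N:3]=[N+:2]=[N-:1].CO/[CH:4]=[CH:9]/C>>COC[N:3]1[N:2]=[N:1][C@H:4](OC)[C@H:9]1C`. The azide carries a methoxymethyl group on N3, N2 is the middle nitrogen of the chain, and N1 is its free end. On the alkene, C4 bears a methoxy group and one hydrogen, while C9 bears a methyl group and one hydrogen. The new bonds are N3-C9 and N1-C4, and they close a five-membered ring of N1, N2, N3, C9 and C4. As drawn, from left to right, this step is a 1,3-dipolar cycloaddition of an azide to an alkene.

Before any calculation, a forecaster looked at these structures. The forecaster reasoned that an alkyl azide would accept electrons only weakly. The methoxy group on C4 was expected to ease the climb a little. Substituents on both alkene carbons were expected to add a little to it. The forecaster reasoned that turning the alkene pi bond and the weak azide system into two sigma bonds would release energy. The forecaster judged that the new ring would give some of that energy back.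

How high does the climb come out? Unless something else is named, an energy here is an electronic energy at ωB97M-V/def2-TZVP on geometries from B3LYP-D3(BJ)/def2-SVP in the gas phase and a barrier is counted from the separated molecules. For this step the calculation arrives at a barrier that comes to 22.2 kcal/mol in electronic energy above the separated molecules at ωB97M-V/def2-TZVP//B3LYP-D3(BJ)/def2-SVP in the gas phase. The blind forecast of 22.0 kcal/mol for the barrier in electronic energy above the separated molecules at ωB97M-V/def2-TZVP//B3LYP-D3(BJ)/def2-SVP in the gas phase came out 0.2 kcal/mol too low, which counts as a hit.

What happens as we move away from the bare electronic energy? The next kind of energy yields a barrier that comes to 22.9 kcal/mol in electronic energy with zero-point energy above the separated molecules at ωB97M-V/def2-TZVP//B3LYP-D3(BJ)/def2-SVP in the gas phase. The enthalpy of activation is the heat content of the transition state minus that of the starting molecules. Enthalpy comes next, with a barrier that comes to 22.4 kcal/mol in enthalpy above the separated molecules at ωB97M-V/def2-TZVP//B3LYP-D3(BJ)/def2-SVP in the gas phase. Free energy then gives a barrier that comes to 36.0 kcal/mol in free energy (harmonic, 1 atm) above the separated molecules at ωB97M-V/def2-TZVP//B3LYP-D3(BJ)/def2-SVP in the gas phase. The treatment of the low modes leads to a barrier that comes to 36.3 kcal/mol in free energy (low modes after Grimme, 1 atm) above the separated molecules at ωB97M-V/def2-TZVP//B3LYP-D3(BJ)/def2-SVP in the gas phase. The standard state enters as well, and here we meet a barrier that comes to 34.1 kcal/mol in free energy (harmonic, 1 M) above the separated molecules at ωB97M-V/def2-TZVP//B3LYP-D3(BJ)/def2-SVP in the gas phase. Its counterpart with the low modes treated is a barrier that comes to 34.4 kcal/mol in free energy (low modes after Grimme, 1 M) above the separated molecules at ωB97M-V/def2-TZVP//B3LYP-D3(BJ)/def2-SVP in the gas phase.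

All of those values start from the separated molecules. Where else can the count start? The two partners also form a complex at the reactant end of the path, and from that minimum the calculation has a barrier that comes to 25.1 kcal/mol in electronic energy above the complex of the two partners at ωB97M-V/def2-TZVP//B3LYP-D3(BJ)/def2-SVP in the gas phase. Its free-energy counterpart is a barrier that comes to 28.9 kcal/mol in free energy (harmonic, 1 M) above the complex of the two partners at ωB97M-V/def2-TZVP//B3LYP-D3(BJ)/def2-SVP in the gas phase.

The geometry calculation offers its own view of the two zeros. Counted from the complex of the two partners the barrier in electronic energy at B3LYP-D3(BJ)/def2-SVP in the gas phase is 5.2 kcal/mol higher than counted from the separated molecules. One caution: in a basis of this size each partner borrows the other's basis functions once the two are close, which lowers the complex and the transition state by a few kcal/mol against the separated molecules (basis-set superposition).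

Now we can turn to where the step leads, the ring on the right of the drawing. The path ends with a reaction energy that comes to -22.0 kcal/mol in electronic energy between the minima at the two ends of the path at B3LYP-D3(BJ)/def2-SVP in the gas phase. The final energies give a reaction energy that comes to -27.3 kcal/mol in electronic energy between the minima at the two ends of the path at ωB97M-V/def2-TZVP//B3LYP-D3(BJ)/def2-SVP in the gas phase. The separate molecules give a reaction energy that comes to -33.0 kcal/mol in electronic energy between the separate, relaxed molecules of the two sides at ωB97M-V/def2-TZVP//B3LYP-D3(BJ)/def2-SVP in the gas phase. The blind forecast of -26.0 kcal/mol for the reaction energy in electronic energy between the separate, relaxed molecules of the two sides at ωB97M-V/def2-TZVP//B3LYP-D3(BJ)/def2-SVP in the gas phase came out 7.0 kcal/mol too high.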